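Note to self, so that I can find this one saddle point again later. Start from the drawing, `Fc1ccc([C:8]#[N+:2][CH2-:4])cc1.C[C:3]#[C:7]CC#N>>C[C:3]1=[C:7](CC#N)[C:8](c2ccc(F)cc2)=[N:2][CH2:4]1`, and read off who sits where. In the ylide, C8 carries the fluorophenyl group and is bonded to N2, and N2 is bonded to C4, a methylene end with the formal negative charge; N2 has the formal positive charge. In the alkyne, C3 carries a methyl group and C7 carries a methylene that bears the cyano group. That cyano group stands unchanged on both sides of the drawing, and so does the fluorophenyl group. Two bonds form: C8-C7 and C4-C3. They join the ends of the ylide to the ends of the alkyne, so the product is a five-membered ring holding C3, C7, C8, N2 and C4. C7-C3 drops to a double bond, and so does C8-N2. The methyl group stays on C3 and the fluorophenyl group stays on C8.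

As drawn, from left to right, this step is a 1,3-dipolar cycloaddition of a nitrile ylide to an alkyne.

The saddle point and the minima on both sides were optimised at B3LYP-D3(BJ)/def2-SVP, and every other level below is a single point on those geometries. So what is open? How high is the barrier at the geometry's own level, how far does that number differ at each other level, and what happens to the reaction energy along the way?

For the energies, what follows is electronic energy at B3LYP-D3(BJ)/def2-SVP in the gas phase, with each barrier counted from the separated molecules, wherever nothing else is named. The calculation puts this step at a 5.4 kcal/mol barrier in electronic energy above the separated molecules at B3LYP-D3(BJ)/def2-SVP in the gas phase. The two ends of the step lie apart by a reaction energy of -91.9 kcal/mol in electronic energy between the separate, relaxed molecules of the two sides at B3LYP-D3(BJ)/def2-SVP in the gas phase.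

Now the other levels, beginning with the same basis set and the dispersion term left off. That single point gives a 13.6 kcal/mol barrier in electronic energy above the separated molecules at B3LYP/def2-SVP//B3LYP-D3(BJ)/def2-SVP in the gas phase. Its two ends come out at a reaction energy of -82.3 kcal/mol in electronic energy between the separate, relaxed molecules of the two sides at B3LYP/def2-SVP//B3LYP-D3(BJ)/def2-SVP in the gas phase. What does the dispersion term do to the barrier on its own? At B3LYP-D3(BJ)/def2-SVP, in electronic energy, the D3(BJ) dispersion term lowers the barrier, counted from the separated molecules, by 8.2 kcal/mol.

Next, a single point with another functional and another basis set, which has a 6.7 kcal/mol barrier in electronic energy above the separated molecules at M06-2X/6-31G(d)//B3LYP-D3(BJ)/def2-SVP in the gas phase. The same single point brings a reaction energy of -97.9 kcal/mol in electronic energy between the separate, relaxed molecules of the two sides at M06-2X/6-31G(d)//B3LYP-D3(BJ)/def2-SVP in the gas phase. Set against the geometry's own level, in electronic energy in the gas phase, the change from B3LYP-D3(BJ)/def2-SVP to M06-2X/6-31G(d)//B3LYP-D3(BJ)/def2-SVP raises the barrier, counted from the separated molecules, by 1.3 kcal/mol.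

The last two single points share one basis set and differ in functional. The first of them yields a 6.2 kcal/mol barrier in electronic energy above the separated molecules at PBE0-D3(BJ)/def2-TZVP//B3LYP-D3(BJ)/def2-SVP in the gas phase. Its two ends stand at a reaction energy of -98.2 kcal/mol in electronic energy between the separate, relaxed molecules of the two sides at PBE0-D3(BJ)/def2-TZVP//B3LYP-D3(BJ)/def2-SVP in the gas phase. Against the geometry's own level, in electronic energy in the gas phase, the change from B3LYP-D3(BJ)/def2-SVP to PBE0-D3(BJ)/def2-TZVP//B3LYP-D3(BJ)/def2-SVP moves the barrier, counted from the separated molecules, by 0.8 kcal/mol: the two values count as about the same.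

The second of the pair has a 9.9 kcal/mol barrier in electronic energy above the separated molecules at ωB97X-D/def2-TZVP//B3LYP-D3(BJ)/def2-SVP in the gas phase. For the whole step it gives a reaction energy of -94.8 kcal/mol in electronic energy between the separate, relaxed molecules of the two sides at ωB97X-D/def2-TZVP//B3LYP-D3(BJ)/def2-SVP in the gas phase. One last comparison with the geometry's own level: in electronic energy in the gas phase, the change from B3LYP-D3(BJ)/def2-SVP to ωB97X-D/def2-TZVP//B3LYP-D3(BJ)/def2-SVP raises the barrier, counted from the separated molecules, by 4.5 kcal/mol.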